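What stays the same, and can that be trusted? Both reactions have the same six-membered ring, the same single water molecule and the same reacting atoms, as drawn here: `FC(F)(F)c1cc[c:2](=[O:7])[nH:6]n1.[OH2:9]>>FC(F)(F)c1cc[c:2]([OH:7])[n:6]n1.[OH2:9]`. The partner reaction reads `CC(C)(C)c1cc[c:2](=[O:7])[nH:6]n1.[OH2:9]>>CC(C)(C)c1cc[c:2]([OH:7])[n:6]n1.[OH2:9]`. In each, H6-N6 breaks and H6-O9 forms, O9-H9 breaks and O7-H9 forms, and C2-O7 drops to a single bond.

What is changed is one group: trifluoromethyl in one member, tert-butyl in the other. It stands on the ring carbon opposite C2, and that carbon is bonded to the ring nitrogen next to N6. The carbon bearing the group gains and loses no bond. Does the barrier respond to the change at all? If so, which of the bonds differ at the saddle point, and where does each step end?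

An energy means little until its terms are fixed: energies are given in electronic energy at ωB97M-V/def2-TZVP//B3LYP-D3(BJ)/ma-def2-SVP (with p functions on hydrogen) in a conductor-like polarizable continuum model of water and a barrier is counted from the separated molecules, unless something else is named; the geometries were optimised in that medium too. For the barrier itself, the calculation has it that going from the trifluoromethyl member to the tert-butyl member raises the barrier in electronic energy above the separated molecules at ωB97M-V/def2-TZVP//B3LYP-D3(BJ)/ma-def2-SVP (with p functions on hydrogen) in a conductor-like polarizable continuum model of water by 1.9 kcal/mol, from 13.1 kcal/mol to 15.0 kcal/mol.

A barrier alone says nothing about the bonds, and the terms for those need fixing too: the charges are IAO charges and the bond orders are of Wiberg's kind, in the IAO basis, at B3LYP-D3(BJ)/ma-def2-SVP (with p functions on hydrogen). Where along the path does each saddle point stand? The transition state is central in both members.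

The ring nitrogen beside the group is joined to N6. The next bond to ask about is H6-N6. In the optimised structures, H6-N6 at the transition state of the trifluoromethyl member, 1.44 Å, is longer than that bond at the transition state of the tert-butyl member, 1.23 Å. H6 has to land somewhere, and the question turns to H6-O9: H6-O9 at the transition state of the trifluoromethyl member, 1.12 Å, is shorter than that bond at the transition state of the tert-butyl member, 1.29 Å. Then the water's own O9-H9: O9-H9 at the transition state of the trifluoromethyl member, 1.12 Å, is shorter than that bond at the transition state of the tert-butyl member, 1.35 Å. What of the new bond to O7? O7-H9 at the transition state of the tert-butyl member, 1.12 Å, is shorter than that bond at the transition state of the trifluoromethyl member, 1.36 Å.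

How do the bonds stand against each other inside one member? For trifluoromethyl, at the transition state of the trifluoromethyl member, H6-N6 is further along than O7-H9, and at the transition state of the trifluoromethyl member, H6-O9 and H6-N6 are about equally far along. The check on the water's bond gives this: at the transition state of the trifluoromethyl member, O7-H9 and O9-H9 are about equally far along. The tert-butyl member needs the same scrutiny: at the transition state of the tert-butyl member, H6-N6 is less advanced than O9-H9, and O7-H9 is further along than H6-O9 at the transition state of the tert-butyl member.

What sits on the atoms in transit? O9 holds both moving hydrogens, and the charge on O9 at the transition state of the trifluoromethyl member, -0.60 e, is more positive than that at the transition state of the tert-butyl member, -0.79 e. At N6, the charge on N6 at the transition state of the tert-butyl member, -0.14 e, is more positive than that at the transition state of the trifluoromethyl member, -0.20 e. For the hydrogen leaving the water, the charge on H9 at the transition state of the trifluoromethyl member, 0.35 e, and that at the transition state of the tert-butyl member, 0.33 e, are about the same.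

Where does each step end? By the calculation, the reaction energy in electronic energy between the separate, relaxed molecules of the two sides at ωB97M-V/def2-TZVP//B3LYP-D3(BJ)/ma-def2-SVP (with p functions on hydrogen) in a conductor-like polarizable continuum model of water for the tert-butyl member, 8.2 kcal/mol, is higher than that for the trifluoromethyl member, 7.1 kcal/mol.

Does the H6-N6 distance at the transition state go along with the barrier in this pair?

In this pair the lower barrier in electronic energy above the separated molecules at ωB97M-V/def2-TZVP//B3LYP-D3(BJ)/ma-def2-SVP (with p functions on hydrogen) in a conductor-like polarizable continuum model of water goes with the longer H6-N6 distance at the transition state.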